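`C[C:5](=[S:7])[O:8][c:4]1ccc(-c2ccc(Br)cc2)cc1>>C[C:5]([S:7][c:4]1ccc(-c2ccc(Br)cc2)cc1)=[O:8]`

`C[C:5](=[S:7])[O:8][c:4]1ccc(C2CC2)cc1>>C[C:5]([S:7][c:4]1ccc(C2CC2)cc1)=[O:8]`

The two reactions drawn here belong to one class: read from left to right, each is a 1,3 shift of an aryl group from oxygen to sulfur in O-aryl thiono compounds.

The working parts are the same in both reactions. A methyl group sits on C5, C5 carries S7 through a double bond and O8 through a single bond, and O8 is joined to C4, a carbon of a benzene ring. Each starting material is thus an aryl ester of thioacetic acid with the ring on oxygen. In both reactions, C4-S7 forms and C4-O8 breaks. In the same step, O8-C5 rises to a double bond and C5-S7 drops to a single bond.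

The one group that is changed stands on the benzene ring, on the carbon straight across from C4. In the 4-bromophenyl member, that carbon carries a second benzene ring, with bromine on the carbon straight across from the link between the rings. In the cyclopropyl member, it carries a three-membered carbon ring, joined through one of its carbons. Neither group stands on an atom that gains or loses a bond, or on an atom next to one: two ring carbons lie between C4 and the carbon bearing the group, on either side of the ring.

Each product is a thioester, with C5 double-bonded to O8, and S7 joining C5 to C4 of the substituted ring.

All barriers here are electronic energies in the gas phase; each structure is the one optimised at B3LYP-D3(BJ)/def2-SVP, whatever the level of its energy; two barriers that lie 1.0 kcal/mol or less apart count as too close to call; a barrier means, for both members, the height above the reactant at its lowest located minimum.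

For the 4-bromophenyl member the barrier at B3LYP-D3(BJ)/def2-SVP is 41.5 kcal/mol, for the cyclopropyl member it is 42.7 kcal/mol: the two lie 1.2 kcal/mol apart, and the 4-bromophenyl member has the lower barrier.

At ωB97M-V/def2-TZVP one finds a barrier of 43.7 kcal/mol for the 4-bromophenyl member and of 44.9 kcal/mol for the cyclopropyl member, a gap of 1.2 kcal/mol with the 4-bromophenyl member as the lower.

The barriers move by +2.2 kcal/mol for the 4-bromophenyl member and by +2.2 kcal/mol for the cyclopropyl member between B3LYP-D3(BJ)/def2-SVP and ωB97M-V/def2-TZVP: taken as the cyclopropyl member's barrier less the 4-bromophenyl member's, the gap is +1.2 kcal/mol before the change and after, the same to the tenth.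

For the 43 pairs counted in this class, which 48 reactions make up, by size, the median move is 1.8 kcal/mol for a barrier and 0.2 kcal/mol for a gap, and eight gaps of ten move by 0.5 kcal/mol or less; the order that is called at B3LYP-D3(BJ)/def2-SVP, in 13 pairs, stands at ωB97M-V/def2-TZVP in 13, is turned round in none and is too close to call in none; the count takes in this pair too.

For a further pair of this class, the estimate of the gap at ωB97M-V/def2-TZVP is the gap at B3LYP-D3(BJ)/def2-SVP, to within 0.5 kcal/mol in eight cases of ten; the barriers themselves move at least twice as far: 1.8 kcal/mol in the median against 0.2 kcal/mol; these numbers are on the change of level alone, not on how true either level is.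

Here the gap moves by 0.0 kcal/mol, which is within the allowance of 0.5 kcal/mol; and the order stands: the lower barrier is the 4-bromophenyl member's at B3LYP-D3(BJ)/def2-SVP and at ωB97M-V/def2-TZVP.

How often such an estimate holds was counted on some computed cases of the class; for further cases it may hold less often.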